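Let us put the reactant `C[C-:6](C)/[NH+:1]=[N:8]\[CH3:9]` on the board and read what sits where. C6 is drawn as a carbanion and carries two methyl groups. Its neighbour N1 bears one hydrogen and the formal positive charge, and it is drawn with a double bond to N8. On the other side of N8 sits C9, a methyl carbon, and H9 is one of its three hydrogens. The product is `C[CH:6](C)[NH:1][N:8]=[CH2:9]`. There, the former H9 sits on C6, which makes an isopropyl group on N1. N1 is a neutral amine nitrogen, and C9 is a terminal methylene carbon drawn with a double bond to N8. The formal charges are gone.

What has to change, then? C9-H9 breaks and C6-H9 forms. Counting around, H9, C9, N8, N1 and C6 make the ring of five atoms that the transition state has to close. The hydrogen goes from one carbon to another, with two nitrogens between them.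

We have questions for the saddle point. Where does H9 sit between its two carbons? Has one of the two bonds to H9 changed further than the other? Does the saddle point look like the charged reactant, like the neutral product, or like neither?

Bond orders (Wiberg, IAO basis) and IAO charges are ours, at B3LYP-D3(BJ)/def2-SVP on the geometries of the RGD1 data set. The saddle point and the energies are that set's own: electronic energies at B3LYP-D3/TZVP in the gas phase, each side as the set optimised it. The set assigned the saddle point to this reaction with a trained classifier, and it reports no path followed from it at a DFT level. In the set the step runs the other way round, from the side told here as the product; the barrier at the set's level is counted from the set's own energies of the saddle point and of the side told here as the reactant.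

We take the distances to begin with, and in the optimised structure C6-H9 at the transition state, 1.58 Å, is longer than C9-H9, 1.37 Å. Distances alone do not tell us how far each bond has come, and for that we turn to the bond orders. The hydrogen shows a bond order of 0.55 for C9-H9 at the transition state and a bond order of 0.38 for C6-H9. As shares of the whole change, C9-H9 has made 42% of its change in bond order, and C6-H9 has made 40% of its change in bond order. On the comparison of the two, C9-H9 and C6-H9 are about equally far along at the transition state. On the question of which side the saddle point looks like, the transition state is central.

What about the two bonds of the skeleton that flank the nitrogens? The calculation finds a bond order of 1.18 for C6-N1 at the transition state and a bond order of 1.35 for C9-N8.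

Now the energies. How high is the climb to this five-membered arrangement? It comes out as a barrier of 25.7 kcal/mol above the reactant. How do the charged reactant and the neutral product compare? The two sides differ by a reaction energy of -24.0 kcal/mol. For the way back, with H9 returned to C9, we have a reverse barrier of 49.8 kcal/mol above the product.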